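Nothing is taken on trust here, so begin with what is drawn: `CCO[C:3](=[O:1])[N:6](C)[SiH3:5]>>CCO/[C:3]([O:1][SiH3:5])=[N:6]\C`. On the left, N6 carries a methyl group and the silyl group on Si5, and it is bonded to C3. C3 also carries O1 by a double bond and an ethoxy group through its oxygen. On the right, Si5 is bonded to O1 and C3 is double-bonded to N6, with the methyl group still on N6 and the ethoxy group still on C3. So Si5-O1 forms and Si5-N6 breaks, N6-C3 rises to a double bond, and C3-O1 drops to a single bond.

As drawn, from left to right, this step is a 1,3-shift of a silyl group from nitrogen to oxygen.

The forecaster reasoned that silicon could bond to N6 and O1 at the same time. It reasoned that the two silicon bonds would change together, tightly coupled. The forecaster argued that the tight geometry at silicon would push the barrier up, and that partial loss of the carbamate's delocalisation would do the same. Silicon's tolerance of extra coordination and its liking for oxygen over nitrogen should keep the barrier in check. The forecaster judged reactant and product to be of similar stability, so the transition state should be central, with both silicon bonds midway. The path should run in one stage through a single saddle.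

Each of these claims has to be tested against the atoms. Unless something else is named, an energy here is an electronic energy at B3LYP-D3(BJ)/def2-SVP in the gas phase, and a barrier is counted from the minimum at the reactant end of the path. By bond order is meant the Wiberg bond order in the IAO basis.

How far apart are Si5 and O1 at the first point to check, and how strong is Si5-N6 there? At 2% of the stretch of the path in which the bonds change the electronic energy at B3LYP-D3(BJ)/def2-SVP in the gas phase is 2.7 kcal/mol above the minimum at the reactant end of the path, with Si5-O1 at 2.50 Å (bond order 0.09), Si5-N6 at 1.80 Å (0.78).

And the same two bonds, Si5-O1 and Si5-N6, at the middle of that stretch? At 50% of that stretch the energy is 19.3 kcal/mol, with Si5-O1 at 1.94 Å (bond order 0.43), Si5-N6 at 2.01 Å (0.48).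

At 50% of that stretch the path is not yet at its end: the energy there lies 6.1 kcal/mol above the minimum at the product end of the path. The calculation gives a reaction energy of 13.2 kcal/mol in electronic energy between the minima at the two ends of the path at B3LYP-D3(BJ)/def2-SVP in the gas phase. At this level the product lies further above the reactant than the forecaster's guess of similar stability implied.

Where, then, does the saddle lie? The transition state comes at 53% of the stretch of the path in which the bonds change. The blind forecast that the transition state would be central holds: judged by how far the bond changes have come, the transition state is central.

How high is that saddle? The climb comes out as a barrier in electronic energy above the minimum at the reactant end of the path at B3LYP-D3(BJ)/def2-SVP in the gas phase that comes to 19.4 kcal/mol. Beside it stands a barrier in electronic energy above the minimum at the reactant end of the path at ωB97M-V/def2-TZVP//B3LYP-D3(BJ)/def2-SVP in the gas phase that comes to 17.1 kcal/mol. On the height, the blind forecast of 25.0 kcal/mol for the barrier in electronic energy above the minimum at the reactant end of the path at B3LYP-D3(BJ)/def2-SVP in the gas phase came out 5.6 kcal/mol too high.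

At what point is each silicon bond half changed? Si5-O1 is half changed at 45% of the stretch of the path in which the bonds change, and Si5-N6 is half changed at 53% of that stretch.

And the sequence of the two bonds? The blind forecast that the two bonds would change together along the path has the numbers leaning against it: they put Si5-O1 ahead of Si5-N6, though not by enough on every measure for a firm call.

One question remains: how many stages does the path have? The forecast that the path would run in one stage holds: the path has a single stage.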